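What happens when this diazo ketone meets this enol ether, and how far does the barrier of the step differ from one setting of the calculation to the next?

Let us start with the structures and leave the energies for later. One partner is `CC(=O)[CH:5]=[N+:3]=[N-:7]`. C5 carries one hydrogen and an acetyl group, which puts a carbonyl carbon right next to this reacting carbon. C5 is double-bonded to N3, N3 is double-bonded to N7, and the drawing places a formal plus charge on N3 and a formal minus charge on N7. That makes a chain of three atoms with C5 and N7 at its two ends. The other partner is `CO[C:8](C)=[CH2:9]`. C8 carries a methoxy group and a methyl group, and its double bond runs to C9, a methylene end with two hydrogens and no other group.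

Now join the ends. The chain can meet the double bond in two ways: C5 with C8 and N7 with C9, or C5 with C9 and N7 with C8. The product of this step carries the pairing of C5 with C8 and N7 with C9: `CO[C@@:8]1(C)[C@H:5](C(C)=O)[N:3]=[N:7][CH2:9]1`. Read round its ring as drawn: C8, C5, N3, N7, C9 and back to C8, which makes five ring atoms. C8 now holds the methoxy group, the methyl group, C5 and C9. C5 holds the acetyl group, its hydrogen, N3 and C8. Both nitrogens stay in the ring, joined by a double bond, and neither bears a formal charge in the drawing. The partners meet at one saddle point, the computed transition state of this step; there the acetyl carbonyl group is s-trans to the reacting C5-N3 double bond, and the reacting atoms form a ring of five atoms.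

No structure was relaxed in a solvent: each number there rests on single points at the gas-phase geometries and is set against the gas phase; energies are electronic, at B3LYP-D3(BJ)/def2-SVP, the barrier counted from the complex of the two partners; 0.5 kcal/mol or less counts as about the same. For this step the calculation gives a barrier of 25.6 kcal/mol in the gas phase. For acetonitrile, the conductor-like model lowers the barrier by 0.5 kcal/mol; SMD lowers it by 1.4 kcal/mol: the first counts as about the same as in the gas phase. For toluene, the conductor-like model lowers the barrier by 0.3 kcal/mol; SMD lowers it by 1.0 kcal/mol: the first counts as about the same as in the gas phase. Between the two solvents in the conductor-like model the barrier differs by 0.2 kcal/mol, which counts as about the same. By charge is meant the IAO charge. The labelled atoms are C5, N3 and N7 of the diazo chain and C8 and C9 of the alkene: at them C5-C8 and N7-C9 form, C5-N3 and C8-C9 drop to single bonds, and N3-N7 is drawn as a double bond on both sides. At the transition state the labelled atoms bear 0.29 e less charge, signs aside, than at the reactant end of the path. Take 100 steps computed alike whose labelled atoms bear over 0.10 e less charge, signs aside, at the transition state: acetonitrile in the conductor-like model lowers the barrier in 31 of them, leaves it about the same in 36 and raises it in 33; this step is among the 36 with about the same barrier; in SMD acetonitrile lowers this step's barrier.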